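In `C[N-:4][N+:5]#[C:6]C(F)(F)F.N#CC[CH:1]=[CH2:9]>>C[N:4]1[N:5]=[C:6](C(F)(F)F)[C@H:1](CC#N)[CH2:9]1` the bonds to be made are C6-C1 and N4-C9, and no bond is broken outright. As drawn, from left to right, this step is a 1,3-dipolar cycloaddition of a nitrile imine to an alkene.

The nitrile imine `C[N-:4][N+:5]#[C:6]C(F)(F)F` brings three reacting atoms in an open chain: N4, N5 and C6. N4 bears a methyl group and a formal negative charge. N5, the middle atom, bears a formal positive charge and has no substituent beyond its two neighbours. C6 is joined to N5 by a triple bond as drawn and carries a trifluoromethyl group. The alkene `[CH2:9]=[CH:1]CC#N` brings the other two reacting atoms, C1 and C9. C9 is a methylene end with two hydrogens. C1 carries one hydrogen and a cyanomethyl group, a methylene link that ends in a cyano group. Neither the cyano group nor the trifluoromethyl group is touched by the bond changes as drawn.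

The pairing is fixed by the labels: the methyl-bearing nitrogen N4 goes to the methylene end C9, and C6 goes to C1, the alkene carbon with the substituent. At the saddle point the reacting atoms form a ring of five atoms. C1-C9 drops to a single bond. C6-N5, drawn triple in the nitrile imine, is drawn double in the product. The two nitrogens are drawn singly bonded on both sides.

The product `C[N:4]1[CH2:9][C@@H:1](CC#N)[C:6](C(F)(F)F)=[N:5]1` is neutral and has a new five-membered ring, in which C1 is a stereocentre, drawn with one configuration.

On geometries from B3LYP-D3(BJ)/def2-SVP throughout: electronic energies in the gas phase, with barriers from the separated molecules. This step's barrier is 9.0 kcal/mol at B3LYP/def2-SVP and 2.4 kcal/mol at B3LYP-D3(BJ)/def2-SVP: it moves by -6.6 kcal/mol. The 173 steps of its class computed alike show -6.6 kcal/mol in the median for that change, eight of ten between -7.9 kcal/mol and -5.7 kcal/mol: this step lies inside that span. A next step of this class computed alike: its barrier at B3LYP/def2-SVP plus the class's median, give or take 1.3 kcal/mol, is what to expect at B3LYP-D3(BJ)/def2-SVP: it held in eight of ten or more of these steps. Held against this step: the sum, 2.4 kcal/mol, lies 0.0 kcal/mol from the barrier at B3LYP-D3(BJ)/def2-SVP, 2.4 kcal/mol: inside the allowance.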